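Question: what is the barrier of the step `[C@H]1(CN(C(c2n1nc([c:3]2[O-:1])C(=O)NCc1ccc(F)cc1)=O)C)c1ccccc1.[CH2:8]([Br:5])C=C>>c1ccccc1[C@H]1n2nc([c:3](c2C(=O)N(C1)C)[O:1][CH2:8]C=C)C(=O)NCc1ccc(F)cc1.[Br-:5]`, and what does each number quoted for it stand for?

On the left side O1 carries the negative charge and is bonded to C3, a ring carbon flanked by the carbon that bears the amide side chain and by the carbon next to the ring carbonyl group. C8 is a methylene carbon; it carries Br5 and stands next to the carbon-carbon double bond of the allyl bromide. On the right side O1 is bonded to both C3 and C8, and Br5 stands alone as the bromide ion. So O1-C8 forms and C8-Br5 breaks. In kind, the step is a displacement of halide from an alkyl halide by an aryloxide.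

Three questions stay open. How high is the saddle point? How does that height change from one kind of energy to the next? Does it depend on where the count begins?

To answer them, gas-phase electronic energy is meant, counted from the separated molecules, if nothing else is said. The energies and coordinates rest on OrbMol v2, which is a neural network potential. The calculation gives the step a 2.8 kcal/mol barrier in electronic energy above the separated molecules. The barrier belongs to a single starting conformer.

The next kind of energy on hand is free energy. Its treatment of low modes after Grimme places each vibration's entropy between that of a harmonic oscillator and that of a free rotor, the softer vibrations standing closer to the rotor, while zero-point energy and enthalpy stay harmonic. In this kind of energy this step has a 17.0 kcal/mol barrier in free energy (298 K and 1 atm, Grimme's treatment of low modes) above the separated molecules. Against the bare electronic number, free energy in place of electronic energy raises the barrier measured from the isolated molecules by 14.2 kcal/mol.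

Now the zero of the count. The other zero on hand yields a 15.6 kcal/mol barrier in electronic energy above the complex of the two partners. Put as a gap between the two zeros, the electronic barrier is 12.8 kcal/mol higher from the complex of both partners than from the separated molecules. In free energy this zero yields a 16.3 kcal/mol barrier in free energy above the two partners' complex. The potential imitates ωB97M-V/def2-TZVPD.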